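Begin at the reactant end of the path, before any bond has started to change, and look at what stands on the board: `COC(=O)C[C:1]1=[C:3](c2ccccc2)[O:2][C:9](=[O:10])[C:8]1=[O:4]>>COC(=O)C[C:1]([C:3](c1ccccc1)=[O:2])=[C:8]=[O:4].[C-:9]#[O+:10]`.

As drawn, from left to right, this step is a loss of carbon monoxide from a furan-2,3-dione to an alpha-oxoketene.

What is the molecule on the left? It is built on one ring of five atoms: read round, C1, C3, O2, C9 and C8. C1 and C3 share the ring's carbon-carbon double bond. O2 is the ring oxygen, joined to C3 on one side and to C9 on the other. C9 carries O10 as its carbonyl oxygen and is the carbon of a cyclic ester. C8 carries O4 as a ketone oxygen and stands between C9 and C1. Two carbonyl carbons are therefore neighbours in the ring, joined by C9-C8.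

What sits on these atoms? C3 bears a phenyl group. C1 bears a methylene group, and that methylene carries a methyl ester. C8 and C9 bear nothing beyond their oxygens and their ring neighbours. Every atom of this molecule is neutral as drawn.

Which bonds must go? Two: O2-C9 breaks and C9-C8 breaks. These are the two ring bonds of C9, and with both gone, C9 leaves with O10 as carbon monoxide. The ring is open, one molecule has become two, and every atom of the reactant is found in one of the products. No new bond forms between atoms that were apart.

What becomes of the atoms left behind? Here the bond orders shift along the chain. O2-C3 rises to a double bond, and C3 is now a ketone carbon bearing the phenyl group. C1-C3 drops to a single bond. C8-C1 rises to a double bond, and C8, with O4 still on it, is now the middle carbon of the ketene. In the departing molecule, C9-O10 rises to a triple bond, drawn with a formal negative charge on C9 and a formal positive charge on O10.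

And C1 in the open-chain product? It bears three groups: the ketene carbon C8, the ketone carbon C3, and the methylene with its ester. None of the ester's bonds is among those that change.

At B3LYP-D3(BJ)/def2-SVP in the gas phase: electronic energies, counted from the minimum at the reactant end of the path; a bond's progress is the share made of its change in Wiberg bond order between the path's two ends. The barrier comes to 35.4 kcal/mol, the reaction energy to +25.6 kcal/mol. At the saddle point O2-C9 measures 2.14 Å (bond order 0.21) and C9-C8 measures 2.15 Å (bond order 0.30). There the two breaking bonds have come 73% of their way on the mean; in its class, 158 steps computed alike, the median is 69% and eight of ten lie between 65% and 74%: this step lies at the upper edge of that span, within a point of its end. Halved at the median of their reaction energies, +18.8 kcal/mol, these steps show a median of 67% at the saddle points of the less uphill half and of 72% in the other half: in this class the bonds have come less far at the saddle points of the less uphill steps; this step is of the more uphill half. Its class beside two others computed alike, in the order of their median reaction energies; each gives that median and the median of how far the bonds have come at the saddle points: 120 steps of the kind an epoxidation of an alkene by a peracid (the Prilezhaev reaction): -52.6 kcal/mol, 28%; 2,117 steps of the kind a Claisen-type [3,3]-sigmatropic rearrangement of an allyl vinyl or allyl aryl ether, sulfide or amine: -16.3 kcal/mol, 44%; this step's own class, 158 steps: +18.8 kcal/mol, 69%. Over the steps of this step's class the bond in O2-C9's place is the further along at the saddle point in 78 of every 100, the one in C9-C8's place in 0; in 22 the two are level or no call can be made; for this step no call can be made. Eight of ten or more of the steps of this step's class keep within 5 points of its median; allow for as much on a next step of the class; less far the less uphill that next step is. With the geometries unchanged, a better level, ωB97M-V/def2-TZVP, gives this step a reaction energy of +17.3 kcal/mol. At ωB97M-V/def2-TZVP the median reaction energy for this step's class would be about +12 kcal/mol in place of +18.8 kcal/mol.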